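`[CuH:3]<-1(<-[C]2N(C=CN2c2c(C)cc(cc2C)C)c2c(C)cc(C)cc2C)<-[CH2:2]=[CH:1]1CC1=C([C@@H](CC1=O)OC(=O)[C@@H]1C(C)(C)[C@@H]1C=C(C)C)C`

The organic partner is a ketone in a five-membered ring, and it is bound to Cu3 through the alkene at the tip of its side chain, the carbons C1 and C2. You asked what the copper does to that alkene, so let us read the step together.

`[CuH:3]<-1(<-[C]2N(C=CN2c2c(C)cc(cc2C)C)c2c(C)cc(C)cc2C)<-[CH2:2]=[CH:1]1CC1=C([C@@H](CC1=O)OC(=O)[C@@H]1C(C)(C)[C@@H]1C=C(C)C)C>>[Cu:3](<-[C]1N(c2c(cc(cc2C)C)C)C=CN1c1c(cc(C)cc1C)C)[CH2:2][CH2:1]CC1C(=O)C[C@H](C=1C)OC([C@@H]1C(C)([C@@H]1C=C(C)C)C)=O`

The ring also holds its own alkene, which carries the side chain and a methyl group. Beside it sits an ester whose acid part contains a three-membered ring with two methyl groups and a branched alkenyl group. An arrow shows a ligand atom that lends electrons to the metal, and neighbouring carbons with arrows are held side-on as one unit. At the start Cu3 carries a dimesityl imidazolylidene carbene, and the same copper also holds H3. In the side chain, C2 is the end carbon and C1 the inner one.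

What happens here is the shift of a hydride from copper to the inner carbon of a bound alkene. As drawn, C1-H3 forms, and Cu3-H3 and Cu3-C1 break. After the step Cu3 holds the carbene and C2, while C1 is a saturated carbon of the chain carrying the former H3. The ring, its ketone and its ester come through the step untouched.

The drawing leaves some questions open, and it helps to ask them before reading any figures. Which way round does the alkene add? The drawing fixed the direction of addition, the calculation did not choose it, and the direction that puts Cu3 on C1 is not told here. Does the hydride go for the ketone or the ester first? Whether the hydride would take another group of the molecule first was not examined.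

OrbMol v2 (a neural network potential) gave both energies and geometries; the potential was trained to reproduce ωB97M-V/def2-TZVPD, and a small network, taught at that level on copper hydride insertions that leave copper on the inner carbon and on like steps at other metals, but on none that leave copper on the end carbon, corrected both geometries and energies. Which spin state applies? All three points were treated as singlets.

Now take the shape, starting with the moving hydrogen. Cu3-H3 passes from 1.57 Å before the step to 1.63 Å at the transition state, and at the saddle point C1-H3 comes to 1.58 Å. Cu3-C1 is 2.05 Å before the step and 2.04 Å at the transition state. C1-C2 goes from 1.38 Å before the step to 1.44 Å at the saddle. No bond lengths are quoted for the end, as too few were checked.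

Last come the energies.

Gas-phase electronic energy is meant, measured from the starting minimum. The path crosses a saddle point 17.1 kcal/mol above the start.

The barrier is that of a single initial conformer. The end lies 17.8 kcal/mol below the start. Zero-point energy is missing from the electronic energies, and a hydrogen moves in this step.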